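`N#CC/[CH:6]=[CH:1]/[CH2:9][O:7][CH:4]=[CH2:8]>>N#CC[C@H:6]([CH2:8][CH:4]=[O:7])[CH:1]=[CH2:9]`

`O=[N+]([O-])/[CH:6]=[CH:1]/[CH2:9][O:7][CH:4]=[CH2:8]>>O=[N+]([O-])[C@H:6]([CH2:8][CH:4]=[O:7])[CH:1]=[CH2:9]`

The pair shown is made of two reactions of a single class: from left to right as drawn, a Claisen-type [3,3]-sigmatropic rearrangement of an allyl vinyl or allyl aryl ether, sulfide or amine each time.

The cyanomethyl member and the nitro member share one six-atom chain on the left-hand side: C8, C4, O7, C9, C1, C6. In each, the left-hand side is an open-chain ether, with O7 carrying a vinyl group (C4 and C8) and an allyl group (C9, C1 and C6). The right-hand side is an aldehyde, with C4 as its carbonyl carbon, and it carries a terminal alkene between C1 and C9. The right-hand side has the bond C8-C6, absent on the left-hand side, and the bond O7-C9 is gone. C4-O7 and C9-C1 each rise to a double bond; C8-C4 and C1-C6 each drop to a single bond. The changed group is a cyanomethyl group in the cyanomethyl member and a nitro group in the nitro member. On both sides it stands directly on C6, an atom whose bonds change.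

Structures are not part of the comparison: reactants and products are those optimised at B3LYP-D3(BJ)/def2-SVP for both levels; neither the kind of energy nor the medium changes: each number is an electronic reaction energy in the gas phase; both reaction energies are defined alike: the difference between the reactant and the product, each at its lowest located minimum, with the left-hand side subtracted; which member has the lower, that is the more negative, reaction energy is said only for differences above 1.0 kcal/mol.

Taken at B3LYP-D3(BJ)/def2-SVP, the reaction energy is -17.5 kcal/mol in the cyanomethyl member's case and -16.1 kcal/mol in the nitro member's; the difference comes to 1.4 kcal/mol, and the lower value belongs to the cyanomethyl member.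

At ωB97M-V/def2-TZVP the reaction energy of the cyanomethyl member is -18.1 kcal/mol and that of the nitro member -17.1 kcal/mol; with a difference of 1.0 kcal/mol no lower member is named.

Subtracting the cyanomethyl member's reaction energy from the nitro member's gives the energy of a formal exchange: the nitro member's reaction forwards, the cyanomethyl member's backwards.

The shifts from B3LYP-D3(BJ)/def2-SVP to ωB97M-V/def2-TZVP are -0.6 kcal/mol (the cyanomethyl member) and -1.0 kcal/mol (the nitro member); the difference between the two changes by 0.4 kcal/mol, from +1.4 kcal/mol to +1.0 kcal/mol.

From 1,490 reactions of this class 1,459 pairs were formed and counted: signs aside, the median is 1.1 kcal/mol for a reaction energy's shift and 0.7 kcal/mol for a difference's change, and 1.5 kcal/mol bounds the change in eight pairs out of ten; of 1,071 pairs with a lower member at B3LYP-D3(BJ)/def2-SVP, that member is still the lower at ωB97M-V/def2-TZVP in 929, the other one in 1, and the call is too close in 141; this pair was itself counted.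

Given a further pair from this class, estimate the difference at ωB97M-V/def2-TZVP by the one at B3LYP-D3(BJ)/def2-SVP; eight times out of ten the two lie within 1.5 kcal/mol; of the 1,071 ranked pairs the ranking survives in 929; one reaction energy alone shifts by 1.1 kcal/mol in the median, more than the 0.7 kcal/mol of a difference but short of double; whether either level is right in itself, these counts do not say.

Carried over unchanged, this pair's difference would be off by 0.4 kcal/mol, within the 1.5 kcal/mol allowed; the cyanomethyl member lies lower at B3LYP-D3(BJ)/def2-SVP, while at ωB97M-V/def2-TZVP no lower member can be named.

How often such an estimate holds was counted on some computed cases of the class; for further cases it may hold less often.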